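The step `Cl[C:7]#[N+:8][N-:2]c1ccccc1.c1cc(C[C:4]#[CH:5])co1>>Cl[c:7]1[n:8][n:2](-c2ccccc2)[cH:5][c:4]1Cc1ccoc1` has to make two new bonds, C7-C4 and N2-C5. The step drawn here, read from left to right, is a 1,3-dipolar cycloaddition of a nitrile imine to an alkyne.

The nitrile imine `Cl[C:7]#[N+:8][N-:2]c1ccccc1` is an open chain: a chlorine on C7, C7 triply bonded to N8, N8 singly bonded to N2, and a phenyl ring on N2. N8 carries a formal plus charge and N2 a formal minus charge. Its partner, the alkyne `c1cc(C[C:4]#[CH:5])co1`, has its triple bond between C4 and C5. C5 is the end of the chain and carries one hydrogen. C4 carries a methylene group, and that methylene is tied to a furan ring at one of the two ring carbons not bonded to oxygen.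

The right side is a single molecule, the pyrazole `Cl[c:7]1[n:8][n:2](-c2ccccc2)[cH:5][c:4]1Cc1ccoc1`, with a five-membered ring built from N2, N8, C7, C4 and C5. The new bond C7-C4 joins the carbon bearing chlorine to the carbon bearing the methylene group. The new bond N2-C5 joins the nitrogen bearing the phenyl ring to the carbon bearing hydrogen. No atom leaves its partner, and no bond drawn on the left is gone from the right. C7-N8 and C4-C5, triple on the left, are ring bonds on the right, and neither is triple there. The formal charges on N8 and N2 are gone as well: the product is drawn neutral, with N2 bonded to three atoms and N8 to two.

By reaction energy is meant the difference between the separate, relaxed molecules of the two sides; the geometries come from B3LYP-D3(BJ)/def2-SVP and stay the same at both levels; the energies are electronic, in the gas phase. The reaction energy of this step is -106.5 kcal/mol at B3LYP/def2-SVP, -114.4 kcal/mol at B3LYP-D3(BJ)/def2-SVP, a shift of -7.9 kcal/mol. Within the class, over 384 counted steps, the median shift is -7.7 kcal/mol, with eight of ten between -9.7 kcal/mol and -5.3 kcal/mol; among those counted, this step lies inside that span. With a further step of this class in hand, take 7.7 kcal/mol off the value at B3LYP/def2-SVP, and the result estimates its reaction energy at B3LYP-D3(BJ)/def2-SVP, usually to within 2.4 kcal/mol, that span's farthest reach from its median; the margin is on the shift between the two levels alone, not on how accurate either level is. Applied to this step, the rule turns -106.5 kcal/mol into -114.2 kcal/mol (less 7.7 kcal/mol), where B3LYP-D3(BJ)/def2-SVP gives -114.4 kcal/mol, a gap of 0.2 kcal/mol, inside the margin.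

How often such an estimate holds was counted on some computed cases of the class; for further cases it may hold less often.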